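`C[C:1]#[C:3][CH2:6][N@@+:9](C)(c1ccc([N+](=O)[O-])cc1)[O-:4]`

C1-O4 has to be made and C6-N9 has to be broken in the reaction in front of you, `C[C:1]#[C:3][CH2:6][N@@+:9](C)(c1ccc([N+](=O)[O-])cc1)[O-:4]>>C[C:1](=[C:3]=[CH2:6])[O:4][N:9](C)c1ccc([N+](=O)[O-])cc1`. The step drawn here, read from left to right, is a [2,3] shift of propargylamine N-oxides to O-allenyl hydroxylamines. Start on the left of the arrow, with the reactant `C[C:1]#[C:3][CH2:6][N@+:9](C)([O-:4])c1ccc([N+](=O)[O-])cc1`. What do you find at N9? It carries a formal positive charge and four groups: the methylene carbon C6, a methyl group, a phenyl ring with a nitro group para to N9, and O4. And O4? It is bonded to N9 alone and carries the formal negative charge. Now go along the chain from N9. The methylene carbon C6 has two hydrogens and is bonded to C3, and C3 is joined by a triple bond to C1, which bears a methyl group. Where does O4 have to reach? It has to reach C1, the alkyne carbon with the methyl group. What is new in the product `[CH2:6]=[C:3]=[C:1](C)[O:4][N:9](C)c1ccc([N+](=O)[O-])cc1`? C1-O4 is the new bond, and C1 now bears O4, its methyl group and a double bond to C3. The triple bond C1-C3 has become a double bond, C3-C6 rises to a double bond, and C6 is a terminal methylene. With C6-N9 lost, N9 is neutral and bears three groups: O4, the methyl group and the nitrophenyl ring. Geometries from B3LYP-D3(BJ)/def2-SVP; on them electronic energies in the gas phase, barriers from the reactant at its lowest located minimum. This step's barrier reads 20.1 kcal/mol at M06-2X/def2-TZVP and 19.1 kcal/mol at ωB97M-V/def2-TZVP, a move by -1.0 kcal/mol. Over 36 steps of the class, computed alike, that change has a median of -2.0 kcal/mol; its middle eight tenths run from -2.7 kcal/mol to -1.0 kcal/mol: this step lies at the upper edge of that span. On a next step computed alike the M06-2X/def2-TZVP barrier and the class's median together estimate the barrier that ωB97M-V/def2-TZVP would give, allowance 1.0 kcal/mol: among the steps counted the allowance covered eight of ten or more. Taken as it is, this step's barrier at M06-2X/def2-TZVP misses the one at ωB97M-V/def2-TZVP by 1.0 kcal/mol; after the median is added the sum, 18.1 kcal/mol, stands 1.0 kcal/mol away, within the allowance. This step does not belong to the 36 steps counted.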